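What barrier and what reaction energy does the step `Fc1c(F)c(F)c([N:9]=[N+:1]=[N-:6])c(F)c1F.C=CC(=O)[CH:4]=[CH2:7]>>C=CC(=O)[C@H:4]1[N:9](c2c(F)c(F)c(F)c(F)c2F)[N:1]=[N:6][CH2:7]1` have at each level of theory applied to its optimised structures?

N9-C4 and N6-C7 are the two bonds that have to be made, and the drawing shows no bond that breaks outright. N9 is the azide nitrogen that carries the pentafluorophenyl ring, and N6 is the terminal azide nitrogen. C4 is the alkene carbon that carries the carbonyl group, and C7 is its methylene end. The C4-C7 double bond drops to a single bond, and N9-N1 drops to a single bond as well. The second vinyl group on the carbonyl stays as drawn. In the product, C4, N9, N1, N6 and C7 make up a five-membered ring. As drawn, from left to right, this step is a 1,3-dipolar cycloaddition of an azide to an alkene.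

The saddle point and the minima on both sides were optimised at B3LYP-D3(BJ)/def2-SVP, and every other level is a single point on those structures. At the saddle point the reacting atoms form a ring of five atoms, and the shape is s-cis: the non-reacting carbonyl group on C4 has its oxygen on the same side of its bond to C4 as the double bond C4-C7.

How high is the barrier at the level of the optimisation, and what do the other levels give on the same structures? Energies are given in electronic energy at B3LYP-D3(BJ)/def2-SVP in the gas phase and a barrier is counted from the separated molecules, unless something else is named. For this step the calculation gives a 6.9 kcal/mol barrier in electronic energy above the separated molecules at B3LYP-D3(BJ)/def2-SVP in the gas phase. The two sides of the step are separated by a reaction energy of -25.8 kcal/mol in electronic energy between the separate, relaxed molecules of the two sides at B3LYP-D3(BJ)/def2-SVP in the gas phase.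

What does M06-2X/6-311+G(d,p) give for the same saddle point? That single point returns a 12.1 kcal/mol barrier in electronic energy above the separated molecules at M06-2X/6-311+G(d,p)//B3LYP-D3(BJ)/def2-SVP in the gas phase. For the two sides of the step it returns a reaction energy of -28.9 kcal/mol in electronic energy between the separate, relaxed molecules of the two sides at M06-2X/6-311+G(d,p)//B3LYP-D3(BJ)/def2-SVP in the gas phase. With B3LYP-D3(BJ)/def2-SVP as the reference, M06-2X/6-311+G(d,p)//B3LYP-D3(BJ)/def2-SVP gives a barrier, counted from the separated molecules, that is 5.2 kcal/mol higher, in electronic energy in the gas phase.

Next comes ωB97M-V/def2-TZVP, again as a single point on those structures. Here the saddle point has a 13.3 kcal/mol barrier in electronic energy above the separated molecules at ωB97M-V/def2-TZVP//B3LYP-D3(BJ)/def2-SVP in the gas phase. The two sides of the step stand at a reaction energy of -28.3 kcal/mol in electronic energy between the separate, relaxed molecules of the two sides at ωB97M-V/def2-TZVP//B3LYP-D3(BJ)/def2-SVP in the gas phase. With B3LYP-D3(BJ)/def2-SVP as the reference, ωB97M-V/def2-TZVP//B3LYP-D3(BJ)/def2-SVP gives a barrier, counted from the separated molecules, that is 6.4 kcal/mol higher, in electronic energy in the gas phase.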